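`[BH3-:5][NH3+:6].C1COC(C[CH:1]=[O:9])O1`

Notes to self, reading the drawing. On the carbonyl side, C1 carries one hydrogen, the carbonyl oxygen O9 and a methylene group, and that methylene links C1 to the acetal carbon of a ring. O9 carries nothing else. On the other side, boron B5 carries three hydrogens, H5 among them, and nitrogen N6 carries three hydrogens, H6 among them. B5 and N6 are bonded to each other, and neither atom bears any carbon group. The formal charges are drawn as minus on B5 and plus on N6.

So the two molecules are ammonia borane, `[BH3-:5][NH3+:6]`, and the aldehyde `C1COC(C[CH:1]=[O:9])O1`. The ring of this aldehyde has five atoms, three carbons and two oxygens, and both oxygens are joined to one and the same carbon, the acetal carbon.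

The whole thing as drawn: `[BH3-:5][NH3+:6].C1COC(C[CH:1]=[O:9])O1>>[BH2:5][NH2:6].C1COC(C[CH2:1][OH:9])O1`. In one step, H6-N6 breaks and H6-O9 forms, which puts the nitrogen's hydrogen on the carbonyl oxygen. In the same step, B5-H5 breaks and H5-C1 forms, which puts the boron's hydrogen on the carbonyl carbon. C1-O9 drops to a single bond. That makes two bonds formed and two broken, all four of them to hydrogen.

The products: boron and nitrogen stay joined in aminoborane, `[BH2:5][NH2:6]`, drawn with no formal charges, with two hydrogens left on B5 and two on N6. The aldehyde ends up as the alcohol `[OH:9][CH2:1]CC1OCCO1`. Here C1 carries two hydrogens and the hydroxyl group, O9 being its oxygen with H6 on it. The methylene group still stands on C1, and the ring still stands on that methylene, drawn unchanged, so two carbons separate the hydroxyl oxygen from the acetal carbon.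

For this reaction's class there is a card, counted over 43 reactions that we computed ourselves; as drawn, each is a transfer of two hydrogens from an amine borane to a carbonyl group, and each has a path that joins its two ends; all of them pair ammonia borane or an amine borane with an aliphatic aldehyde. Energies are electronic energies at ωB97M-V/def2-TZVP//B3LYP-D3(BJ)/def2-SVP in the gas phase; a barrier counts from the separated molecules. Eight of ten barriers of the card lie between 0.8 kcal/mol and 5.4 kcal/mol; the median is 2.9 kcal/mol. How far such an estimate carries, the members show: left out in turn and given the median of the others, they are missed by 1.8 kcal/mol on the mean; for 65% of them the estimate lies within two kcal/mol. Made without this reaction, the estimate is 3.2 kcal/mol. Calculated, the barrier is 2.7 kcal/mol. Among the card's barriers this one lies inside the span that holds eight of ten. The estimate is 0.5 kcal/mol too high; this miss is smaller than the card's mean error, 1.8 kcal/mol. At the saddle point, for H6-O9 the card's middle eight tenths run from 1.33 Å to 1.41 Å, the card's estimate is 1.38 Å, the calculated length 1.38 Å; for H5-C1 the card's middle eight tenths run from 1.36 Å to 1.42 Å, the card's estimate is 1.40 Å, the calculated length 1.36 Å; for H6-N6 the card's middle eight tenths run from 1.13 Å to 1.16 Å, the card's estimate is 1.14 Å, the calculated length 1.14 Å; for B5-H5 the card's middle eight tenths run from 1.35 Å to 1.38 Å, the card's estimate is 1.37 Å, the calculated length 1.38 Å. Judged by how far the bond changes have come, the transition state is central.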